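`O=[N+]([O-])c1cccc(-[c:6]2[n:5][n:4][n:1](-c3ccccc3)[n:2]2)c1`

The reactant is a tetrazole: a five-membered ring of one carbon, C6, and four nitrogens, linked in the sequence C6, N5, N4, N1, N2 and back to C6. C6 carries a phenyl ring with a nitro group in the meta position, and N1 carries an unsubstituted phenyl ring. N2 stands between these two substituted ring atoms and bears no group of its own. N4 and N5 are bonded to each other and likewise bear no group; N4 is the neighbour of N1, and N5 is the neighbour of C6. The reaction as drawn is `O=[N+]([O-])c1cccc(-[c:6]2[n:5][n:4][n:1](-c3ccccc3)[n:2]2)c1>>O=[N+]([O-])c1cccc([C:6]#[N+:2][N-:1]c2ccccc2)c1.[N:5]#[N:4]`. As drawn, from left to right, this step is a loss of dinitrogen from a 2,5-disubstituted tetrazole to a nitrile imine.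

Reading the two sides against each other, the ring opens at two places: C6-N5 breaks and N1-N4 breaks. N4 and N5 leave as a molecule of dinitrogen, with N4-N5 rising to a triple bond. C6, N2 and N1 stay linked as an open chain that holds both aryl groups, with a triple bond between C6 and N2, a formal positive charge on N2 and a formal negative charge on N1. No bond forms between atoms that were unbonded in the reactant, and the nitro group and both six-membered rings stand unchanged on the two sides. Two matters are open: the order in which the two ring bonds give way, and the place and height of the transition state.

For the path, the level is B3LYP-D3(BJ)/def2-SVP in the gas phase and the energies are given in electronic energy, unless something else is named; a barrier is counted from the minimum at the reactant end of the path. Throughout, bond orders are Wiberg bond orders in the IAO basis. The path runs in one stage. Do C6-N5 and N1-N4 break together or one after the other? Along the path N1-N4 changes before C6-N5. In numbers, N1-N4 reaches half of its change at 28% of the stretch of the path in which the bonds change, and C6-N5 reaches half of its change at 55% of that stretch. Where on the path does the transition state lie? The transition state comes at 61% of that stretch, and judged by how far the bond changes have come, the transition state is late. How high does it stand? The calculation finds a barrier in electronic energy above the minimum at the reactant end of the path at B3LYP-D3(BJ)/def2-SVP in the gas phase that comes to 39.6 kcal/mol. Beside it stands a barrier in electronic energy above the minimum at the reactant end of the path at ωB97M-V/def2-TZVP//B3LYP-D3(BJ)/def2-SVP in the gas phase that comes to 48.7 kcal/mol.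

At the transition state, C6-N5 and N1-N4 are the bonds to look at: 61% into the stretch of the path in which the bonds change, the electronic energy at B3LYP-D3(BJ)/def2-SVP in the gas phase stands at 39.6 kcal/mol above the minimum at the reactant end of the path; C6-N5 is 1.80 Å long (bond order 0.51), N1-N4 is 2.24 Å long (0.27). Then the same two bonds, C6-N5 and N1-N4, are read again: 99% into that stretch the energy stands at 28.4 kcal/mol; C6-N5 is 2.41 Å long (bond order 0.08), N1-N4 is 2.55 Å long (0.07). At 99% of that stretch the path is not yet at its end: the energy there lies 8.8 kcal/mol above the minimum at the product end of the path. The step has a reaction energy in electronic energy between the minima at the two ends of the path at B3LYP-D3(BJ)/def2-SVP in the gas phase that comes to 19.6 kcal/mol.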